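`CS(=O)(=O)[N:3]=[N+:6]=[N-:1].C[C:2]#[C:4]c1ccco1`

At first sight of the structures the forecaster reasoned that the sulfonyl group on N3 should drain electron density from the azide. The reaction as drawn is `CS(=O)(=O)[N:3]=[N+:6]=[N-:1].C[C:2]#[C:4]c1ccco1>>CS(=O)(=O)[n:3]1[n:6][n:1][c:2](C)[c:4]1-c1ccco1`. As drawn, from left to right, this step is a 1,3-dipolar cycloaddition of an azide to an alkyne. Partner A is `CS(=O)(=O)[N:3]=[N+:6]=[N-:1]`, which bears N1, N3 and N6, and partner B is `C[C:2]#[C:4]c1ccco1`, which bears C2 and C4. N3 carries the sulfonyl group, C2 carries the methyl group and C4 carries the furan ring. N3-C4 and N1-C2 are the two bonds that form. The product holds a five-membered ring.

How high should the barrier be? The forecaster reasoned that the sulfonyl group should lower the unoccupied orbital of the azide. It expected the furan ring to raise the occupied orbital of the alkyne. That pairing should bring the barrier below that of an unactivated azide with a simple dialkylalkyne. An alkyne with two substituents should still pay a distortion cost.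

How far apart should the reacting atoms stand at the saddle point? The forecaster reasoned that N1-C2 should be the closer contact because N1 would be unencumbered and C2 would hold the donor character of the alkyne. It expected N3-C4 to stay the longer contact because that bond would bring the sulfonyl-bearing nitrogen up to the furyl-bearing carbon. Both distances should lie in the usual range for forming carbon-nitrogen bonds.

What should the transition state look like? The forecaster judged that neither partner would be strongly distorted at the crossing. It concluded that the saddle point should sit midway between reactants and product.

Now to the calculation, and first to the shape of the path. In the calculation the path has a single stage, and the saddle point carries a single imaginary frequency of 363i cm-1.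

Next come the distances at that saddle point. The optimised structure has N3-C4 at 2.32 Å at the transition state. The forecast of 2.38 Å for N3-C4 proved 0.06 Å too long, which counts as a hit. The second contact comes out as N1-C2 at 2.06 Å. The forecast of 2.15 Å for N1-C2 proved 0.09 Å too long, which counts as a hit. The path ends with N3-C4 at 1.38 Å at the product end of the path and N1-C2 at 1.37 Å.

How far has the bonding moved at the saddle point? The charges are IAO charges and the bond orders are of Wiberg's kind, in the IAO basis, at B3LYP-D3(BJ)/def2-SVP. The new bonds carry a bond order of 0.20 for N3-C4 at the transition state and a bond order of 0.35 for N1-C2. Inside the partners, the old multiple bonds stand at a bond order of 2.09 for N6-N1 and a bond order of 2.36 for C4-C2. N3-C4 has covered 17% of the way to its product bond order, and N1-C2 has covered 27% of the way to its product bond order. On average the two forming bonds stand at 22% of their change in bond order. Along the path N1-C2 changes before N3-C4, and the computed path has a synchronicity of 0.77 at the transition state. The blind forecast that the transition state would be central does not hold: the saddle point is early.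

Which motion carries the molecules over the saddle point? N1-C2 makes up 79% of the stretching of the two forming bonds in the imaginary mode, and N3-C4 makes up 21% of the stretching of the two forming bonds in the imaginary mode.

How much charge passes between the two molecules? Partner A has taken up 0.13 e of charge at the transition state, and partner B has given up 0.13 e of charge at the transition state. On the alkyne, C4 carries -0.09 e on C4 at the reactant end of the path and then -0.02 e on C4 at the transition state. On the azide, N3 carries -0.51 e on N3 at the reactant end of the path and then -0.48 e on N3 at the transition state.

Which pair of orbitals lies closer? The gap from the HOMO of partner B to the LUMO of partner A at B3LYP-D3(BJ)/def2-SVP, 3.8 eV, is smaller than the gap from the HOMO of partner A to the LUMO of partner B at B3LYP-D3(BJ)/def2-SVP, 7.6 eV.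

Now the energies. What follows is electronic energy at ωB97M-V/def2-TZVP on geometries from B3LYP-D3(BJ)/def2-SVP in the gas phase, with each barrier counted from the complex of the two partners, wherever nothing else is named.

What does each molecule pay to take up its shape at the saddle point? The calculation assigns 23.6 kcal/mol of electronic energy to distort partner A into its transition-state shape at B3LYP-D3(BJ)/def2-SVP in the gas phase. Partner B needs 9.4 kcal/mol of electronic energy to distort partner B into its transition-state shape at B3LYP-D3(BJ)/def2-SVP in the gas phase. Once distorted, the two meet with an electronic interaction energy of -20.0 kcal/mol between the two distorted partners at the transition state at B3LYP-D3(BJ)/def2-SVP in the gas phase.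

What separates the two ends of the path? The step comes with a -56.4 kcal/mol reaction energy at ωB97M-V/def2-TZVP//B3LYP-D3(BJ)/def2-SVP in the gas phase, in electronic energy, between the minima at the two ends of the path.

How high is the climb? One figure for it is a barrier of 13.1 kcal/mol at B3LYP-D3(BJ)/def2-SVP in the gas phase, in electronic energy, above the separated molecules. A second figure is a barrier of 26.5 kcal/mol at ωB97M-V/def2-TZVP//B3LYP-D3(BJ)/def2-SVP in the gas phase, in electronic energy, above the complex of the two partners. The blind forecast of 22.0 kcal/mol for the barrier in electronic energy above the complex of the two partners at ωB97M-V/def2-TZVP//B3LYP-D3(BJ)/def2-SVP in the gas phase proved 4.5 kcal/mol too low.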